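The forecaster could see the reaction as drawn, `CC[C:9](=[O:6])/[C:4](C=O)=[C:1](/C)[O:7][SiH:8](C)C>>CC/[C:9]([O:6][SiH:8](C)C)=[C:4](\C=O)[C:1](C)=[O:7]`, along with the bonds that change, the level and the medium. It could see no number from the calculation: no energy, no length, no bond order.

As drawn, from left to right, this step is a 1,5-shift of a silyl group between the two oxygens of a silyl enol ether of a 1,3-dicarbonyl compound.

What moves in the drawing? Si8 leaves O7 and goes to O6, so O7-Si8 breaks and O6-Si8 forms. Silicon carries its hydrogen and its two methyl groups along. The two oxygens are linked through the chain of C1, C4 and C9. Along that chain C1-O7 rises to a double bond, O6-C9 drops to a single bond, C9-C4 rises to a double bond and C4-C1 drops to a single bond. On both sides of the arrow, C1 bears a methyl group, C9 an ethyl group and C4 an aldehyde group.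

How would such a shift look from the structures alone? The forecaster pictured silicon between the two oxygens as a pentacoordinate center. It reasoned that the two sides differ only by where one methylene group stands. Reactant and product should therefore lie very close in energy. The transition state should then be central, with the two silicon-oxygen distances nearly equal. Each of those bonds should be stretched beyond a normal silicon-oxygen bond in such a bridging arrangement.

How high would the climb be? The forecaster expected the aldehyde group on C4 to make both oxygens less nucleophilic and to raise the barrier a little. It judged the entropy cost small because the step is intramolecular. The forecaster concluded with a figure for the barrier and a figure for each distance.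

Now the calculation, and the bond that is lost. The path begins with O7-Si8 at 1.74 Å at the reactant end of the path and then comes O7-Si8 at 1.92 Å at the transition state. The forecast of 1.93 Å for O7-Si8 came out 0.01 Å too long, which counts as a hit.

The new bond is the next question. Computed for it are O6-Si8 at 1.74 Å at the product end of the path and O6-Si8 at 1.94 Å at the transition state. The forecast of 1.96 Å for O6-Si8 came out 0.02 Å too long, which counts as a hit.

What motion carries silicon across? The optimised structure has a single imaginary frequency of 121i cm-1. Of the stretching of the two forming and breaking bonds in the imaginary mode, O6-Si8 makes up 50%.

Next, the look of the transition state. The bond orders are of Wiberg's kind, in the IAO basis and the charges are IAO charges, at B3LYP-D3(BJ)/def2-SVP. The silicon-oxygen pair appears as O6-Si8 with a bond order of 0.44 at the transition state and O7-Si8 with a bond order of 0.45. The carbon-carbon bonds of the chain appear as C9-C4 with a bond order of 1.27 and C4-C1 with a bond order of 1.24, and its carbon-oxygen bonds as C1-O7 with a bond order of 1.45 and O6-C9 with a bond order of 1.46. O6-Si8 has made 60% of its change in bond order, and O7-Si8 has made 37% of its change in bond order. The two forming and breaking bonds have made 49% of their change in bond order on average, with a synchronicity of 0.76 at the transition state. The blind forecast that the transition state would be central holds: the saddle point is central.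

That leaves the energies. What follows is free energy (harmonic, 1 atm) at ωB97M-V/def2-TZVP on geometries from B3LYP-D3(BJ)/def2-SVP in the gas phase wherever nothing else is named, with each barrier counted from the reactant at its lowest located minimum. For the two sides, the calculation has a 0.1 kcal/mol reaction energy in free energy (harmonic, 1 atm) between the separate, relaxed molecules of the two sides at ωB97M-V/def2-TZVP//B3LYP-D3(BJ)/def2-SVP in the gas phase. For the climb itself it gives a barrier in free energy (harmonic, 1 atm) above the reactant at its lowest located minimum at ωB97M-V/def2-TZVP//B3LYP-D3(BJ)/def2-SVP in the gas phase that comes to 7.0 kcal/mol. The blind forecast of 21.0 kcal/mol for the barrier in free energy (harmonic, 1 atm) above the reactant at its lowest located minimum at ωB97M-V/def2-TZVP//B3LYP-D3(BJ)/def2-SVP in the gas phase came out 14.0 kcal/mol too high.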